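`CC(C)[C@H:1]([CH2:2][CH:7]=[CH2:5])[CH:8]=[CH2:6]>>CC(C)/[CH:1]=[CH:8]\[CH2:6][CH2:5][CH:7]=[CH2:2]`

`CO[C@@H:1]([CH2:2][CH:7]=[CH2:5])[CH:8]=[CH2:6]>>CO/[CH:1]=[CH:8]\[CH2:6][CH2:5][CH:7]=[CH2:2]`

Taken from left to right as drawn, the one reaction is a Cope rearrangement and so is the other.

The same six labelled carbons carry every bond change in the isopropyl member and in the methoxy member. On the left-hand side of each stands an open chain linked as C5, C7, C2, C1, C8, C6, with a terminal double bond at either end. On the right-hand side of each stands an open chain linked as C2, C7, C5, C6, C8, C1. The right-hand side has the new bond C5-C6, joining the two former chain ends, and C2-C1 is gone. C7-C2 and C1-C8 each rise to a double bond, while C5-C7 and C8-C6 each drop to a single bond. The one group that is changed is the substituent on C1: the isopropyl group in the isopropyl member, the methoxy group in the methoxy member. On the left-hand side it sits directly on C1, an end of the bond C2-C1. On the right-hand side it sits on that same atom, now an end of the double bond C1-C8.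

Either member's reaction energy is a difference between the reactant and the product, each at its lowest located minimum: right-hand side less left-hand side; the level B3LYP-D3(BJ)/def2-SVP and the gas phase are common to the four reaction energies; structures are not part of the comparison: reactants and products are those of B3LYP-D3(BJ)/def2-SVP, and so are the harmonic frequencies; lower means more negative or less positive, and a lower member is named only where the two differ by more than 1.0 kcal/mol; the conditions behind a free energy are an ideal gas at 1 atm for each molecule, and 298.15 K. In electronic energy, -1.4 kcal/mol is computed as the reaction energy of the isopropyl member, -3.1 kcal/mol as that of the methoxy member: a difference of 1.7 kcal/mol, and the methoxy member lies lower. In free energy the reaction energy of the isopropyl member is -3.0 kcal/mol and that of the methoxy member -2.4 kcal/mol: too close to call, the difference being 0.6 kcal/mol. The difference, the methoxy member's reaction energy less the isopropyl member's, is what a formal exchange would cost or give: the methoxy member's reaction forwards together with the isopropyl member's backwards. The step from electronic energy to free energy changes the reaction energy of the isopropyl member by -1.6 kcal/mol and that of the methoxy member by +0.7 kcal/mol: the difference goes from -1.7 kcal/mol to +0.6 kcal/mol, a change of 2.3 kcal/mol. Within the class (218 counted pairs from 172 reactions), signs aside, the median is 0.6 kcal/mol for a reaction energy's shift and 0.7 kcal/mol for a difference's change, and 1.1 kcal/mol bounds the change in eight pairs out of ten; of 157 pairs with a lower member in electronic energy, that member is still the lower in free energy in 135, the other one in none, and the call is too close in 22; this pair was itself counted. In the case of one more pair from this class, carry the difference in electronic energy over unchanged; eight times out of ten the difference in free energy lies within 1.1 kcal/mol of that; in 135 of the 157 ranked pairs the lower member stays the same; here the difference is no steadier than a single reaction energy, whose median shift is 0.6 kcal/mol against 0.7 kcal/mol; the counts compare one setting with the other and give no verdict on the harmonic treatment. This pair: a change of 2.3 kcal/mol in the difference, outside the 1.1 kcal/mol that covers eight pairs in ten; the methoxy member lies lower in electronic energy, while in free energy no lower member can be named.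

How often such an estimate holds was counted on some computed cases of the class; for further cases it may hold less often.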